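`C[CH2:1][OH:4].COC[C:6](C(F)F)=[O:9]>>C[CH:1]=[O:4].COC[C@@H:6](C(F)F)[OH:9]`

`C[CH2:1][OH:4].COC[C:6](c1ccc(Br)cc1)=[O:9]>>C[CH:1]=[O:4].COC[C@H:6](c1ccc(Br)cc1)[OH:9]`

Each of the two reactions drawn here, read from left to right, is an uncatalysed transfer of two hydrogens from an alcohol to a carbonyl group.

The single change between the two structures is the group on C6. The difluoromethyl member carries a difluoromethyl group there, a carbon bearing one hydrogen and two fluorines. The 4-bromophenyl member carries a benzene ring there, with the bromine on the ring carbon opposite the one joined to C6. In each member this group stands directly on a reacting atom, the carbonyl carbon C6, which takes on a new bond to hydrogen.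

Everything else is common to both reactions. The alcohol is ethanol: C1 is the carbon that bears the oxygen and carries H1, and O4 is the hydroxyl oxygen and carries H4. The other partner is a ketone in which C6 is double-bonded to O9 and also bears a methoxymethyl group. H1-C6 forms, H4-O9 forms, H1-C1 breaks and O4-H4 breaks. C1-O4 rises to a double bond, and C6-O9 drops to a single bond.

Ethanol ends as acetaldehyde in both reactions. The ketone ends as a secondary alcohol: C6 now bears the former H1, the hydroxyl group made up of O9 and the former H4, the methoxymethyl group and the changed group. C6 is a stereocentre in each of these alcohols, and each is drawn as one mirror form.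

The geometries come from B3LYP-D3(BJ)/def2-SVP for both levels; which barrier is the lower is said only for gaps over 1.0 kcal/mol; a barrier means, for both members, the height above the separated molecules; the barriers are given in electronic energy, in the gas phase.

At B3LYP/def2-SVP, the difluoromethyl member has a barrier of 20.7 kcal/mol and the 4-bromophenyl member one of 27.4 kcal/mol: the difluoromethyl member has the lower barrier, by 6.7 kcal/mol.

At B3LYP-D3(BJ)/def2-SVP one finds a barrier of 15.4 kcal/mol for the difluoromethyl member and of 21.6 kcal/mol for the 4-bromophenyl member; between the two lies a gap of 6.2 kcal/mol, the difluoromethyl member being the lower.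

The difluoromethyl member's barrier moves by -5.3 kcal/mol from B3LYP/def2-SVP to B3LYP-D3(BJ)/def2-SVP, the 4-bromophenyl member's by -5.8 kcal/mol: the gap (the 4-bromophenyl member's barrier less the difluoromethyl member's) goes from +6.7 kcal/mol to +6.2 kcal/mol and so moves by 0.5 kcal/mol.

Across 271 counted pairs of 267 reactions in this class, a single barrier moves by a median of 5.4 kcal/mol, the gap of a pair by a median of 0.6 kcal/mol, signs left aside; eight of ten gaps stay within 1.1 kcal/mol; taken over the 164 pairs whose gap is called at B3LYP/def2-SVP: the same order at B3LYP-D3(BJ)/def2-SVP in 131, the other order in none, too close to call in 33; this pair is among those counted.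

If a further pair of this class is in question, the gap at B3LYP/def2-SVP stands for the gap at B3LYP-D3(BJ)/def2-SVP, give or take 1.1 kcal/mol in eight cases of ten; a single barrier is another matter: its median move, 5.4 kcal/mol, is at least twice the gap's, 0.6 kcal/mol; the 1.1 kcal/mol comes from the spread of the gaps' moves and says nothing of the error of either level.

The gap of this pair moves by 0.5 kcal/mol, which lies within the 1.1 kcal/mol that covers eight cases of ten; the difluoromethyl member has the lower barrier at B3LYP/def2-SVP and at B3LYP-D3(BJ)/def2-SVP alike: the order holds.

How often such an estimate holds was counted on some computed cases of the class; for further cases it may hold less often.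

With the geometries unchanged, a better level, ωB97M-V/def2-TZVP, gives barriers of 25.1 kcal/mol for the difluoromethyl member and 29.7 kcal/mol for the 4-bromophenyl member.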